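Look at what sits on the reacting atoms in `COC(=O)C[N+:7](=[CH2:4])[O-:9].C1C[CH:1]=[CH:6]O1>>COC(=O)C[N:7]1[CH2:4][C@H:1]2CCO[C@H:6]2[O:9]1`. What do you see on the left? N7 carries a formal plus charge, a methylene group bearing the methyl ester group, the oxygen O9 with its formal minus charge, and a double bond to the methylene end C4. And the partner? It is a ring of five atoms in which C6 is bonded to the ring oxygen and C1 to a ring methylene, with a double bond between C1 and C6.

As drawn, from left to right, this step is a 1,3-dipolar cycloaddition of a nitrone to an alkene.

Which bonds have to change? Two bonds form: the new bond C4-C1 and the new bond O9-C6. C4-N7 drops to a single bond, and C1-C6 drops to a single bond. On the right you now have a second ring of five atoms, made of N7, C4, C1, C6 and O9, fused to the old ring.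

At the saddle point the reacting atoms form a ring of five atoms, and the shape is exo. The calculation located that saddle point and the minima on both sides at B3LYP-D3(BJ)/def2-SVP in the gas phase; each other level here is a single point on those geometries. So what do you want to know? How high is the barrier, and how far does that number differ from level to level?

Before any number, a convention: what follows is electronic energy at B3LYP-D3(BJ)/def2-SVP in the gas phase, with each barrier counted from the separated molecules, wherever nothing else is named.

The shifts come first, four of them, each counted from the geometry's own level. For the first of the four, from B3LYP-D3(BJ)/def2-SVP to B3LYP/6-31G(d)//B3LYP-D3(BJ)/def2-SVP the barrier, counted from the separated molecules, rises by 8.7 kcal/mol; both barriers are in electronic energy in the gas phase. For the second, from B3LYP-D3(BJ)/def2-SVP to B3LYP-D3(BJ)/def2-TZVP//B3LYP-D3(BJ)/def2-SVP the barrier, counted from the separated molecules, rises by 5.0 kcal/mol; both barriers are in electronic energy in the gas phase. For the third, from B3LYP-D3(BJ)/def2-SVP to PBE0-D3(BJ)/def2-SVP//B3LYP-D3(BJ)/def2-SVP the barrier, counted from the separated molecules, moves by 0.2 kcal/mol: the two values count as about the same; both barriers are in electronic energy in the gas phase. For the fourth, from B3LYP-D3(BJ)/def2-SVP to ωB97M-V/def2-TZVP//B3LYP-D3(BJ)/def2-SVP the barrier, counted from the separated molecules, rises by 6.4 kcal/mol; both barriers are in electronic energy in the gas phase.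

And the barriers themselves? Here they are for you in that order, behind the geometry's own level. Keeping the structures of the saddle point and of the minima on both sides as B3LYP-D3(BJ)/def2-SVP gave them, the barrier in electronic energy above the separated molecules in the gas phase is 3.5 kcal/mol at B3LYP-D3(BJ)/def2-SVP, 12.2 kcal/mol at B3LYP/6-31G(d), 8.5 kcal/mol at B3LYP-D3(BJ)/def2-TZVP, 3.3 kcal/mol at PBE0-D3(BJ)/def2-SVP and 9.9 kcal/mol at ωB97M-V/def2-TZVP.

Now the reaction energies, level by level, in the order you have just followed. Start with a -41.2 kcal/mol reaction energy at B3LYP-D3(BJ)/def2-SVP in the gas phase, in electronic energy, between the separate, relaxed molecules of the two sides. Next stands a -33.9 kcal/mol reaction energy at B3LYP/6-31G(d)//B3LYP-D3(BJ)/def2-SVP in the gas phase, in electronic energy, between the separate, relaxed molecules of the two sides. Behind it comes a -31.7 kcal/mol reaction energy at B3LYP-D3(BJ)/def2-TZVP//B3LYP-D3(BJ)/def2-SVP in the gas phase, in electronic energy, between the separate, relaxed molecules of the two sides. Then you have a -47.6 kcal/mol reaction energy at PBE0-D3(BJ)/def2-SVP//B3LYP-D3(BJ)/def2-SVP in the gas phase, in electronic energy, between the separate, relaxed molecules of the two sides. The series closes with a -42.4 kcal/mol reaction energy at ωB97M-V/def2-TZVP//B3LYP-D3(BJ)/def2-SVP in the gas phase, in electronic energy, between the separate, relaxed molecules of the two sides.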